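`F[C:8]F.C[C:1](C)=[CH:9]Br`

Two fluorines sit on carbon C8, two methyl groups sit on C1, and a bromine and a hydrogen sit on C9, in the reaction as drawn: `F[C:8]F.C[C:1](C)=[CH:9]Br>>C[C:1]1(C)[C:8](F)(F)[C@H:9]1Br`.

As drawn, from left to right, this step is an addition of a singlet carbene to an alkene (cyclopropanation).

What stands on each side? The left side holds two molecules: a carbene, whose carbon C8 carries two bonds, and an alkene, whose double bond joins C1 to C9. The right side holds one molecule, a cyclopropane with a three-membered ring of carbon atoms.

Which bonds are new, and which are gone? C8-C1 forms and C8-C9 forms, so C8 carries four bonds on the right. C1-C9 drops to a single bond and stays in the ring. The drawing shows no bond that breaks outright.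

What does the drawing of the product add at the reacting atoms? C9 is a stereocentre there, and its configuration is specified on the right side.

Everything here is at B3LYP-D3(BJ)/def2-SVP in the gas phase, the geometries and harmonic frequencies too; in this class two molecules become one; both reaction energies are differences between the separate, relaxed molecules of the two sides, product side less reactant side. A correction of +4.1 kcal/mol leads from this step's reaction energy of -51.8 kcal/mol in electronic energy to -47.7 kcal/mol with zero-point energy. Every vibration keeps some energy even at absolute zero, its zero-point energy; one molecule made from two has more vibrations than the two had together. For the 22,029 computed steps of whatever class in which two molecules become one, the largest with 28 non-hydrogen atoms, the correction has a median of +4.5 kcal/mol, and four in five lie between +3.4 kcal/mol and +5.6 kcal/mol; a step of an unknown class can go by this: add 4.5 kcal/mol to its electronic reaction energy, give or take 1.1 kcal/mol. That margin comes from the classes counted, most of them cycloadditions, and holds less often outside them. Narrowed to this class (134 counted steps) the median correction is +4.0 kcal/mol and four in five fall between +3.6 kcal/mol and +4.3 kcal/mol; the step told here stands inside that range. The class's rule gives a further step's reaction energy with zero-point energy as its electronic reaction energy plus 4.0 kcal/mol, give or take 0.4 kcal/mol, that range's farthest reach from its median; both margins are on the correction between the two kinds of energy, neither on the level's own error. This step by the coarser rule: -47.3 kcal/mol, against -47.7 kcal/mol from the calculation, a gap of 0.4 kcal/mol, inside that rule's margin of 1.1 kcal/mol. By the class's median, -51.8 kcal/mol plus 4.0 kcal/mol, the estimate for this step is -47.8 kcal/mol: a gap of 0.1 kcal/mol to the computed -47.7 kcal/mol, inside the class's margin of 0.4 kcal/mol; on this step the class's rule is the closer of the two.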